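Step to work through, as drawn: `c1(OC)cc2[c:3](cc(nc2cc1)-c1cccc(c1)OC)[O-:7].c1cc([CH2:8][Br:5])ccc1F>>c1c(-c2c[c:3](c3cc(ccc3n2)OC)[O:7][CH2:8]c2ccc(cc2)F)cccc1OC.[Br-:5]`.

In the substrate, O7 carries the formal negative charge and sits on C3, a ring carbon of a fused bicyclic system. That system holds a ring nitrogen and a methoxy group, and a methoxy-bearing aryl ring sits on the carbon next to the nitrogen. In the fluorobenzyl bromide, C8 is a methylene carbon bearing Br5 and a benzene ring with fluorine para to C8. One bond forms and one breaks: O7-C8 forms, C8-Br5 breaks.

The change drawn is a halide displacement at carbon by an aryloxide.

Now the forecaster's reading. The forecaster reasoned that the charge on O7 would spread over the rings and onto the ring nitrogen. O7 should then be a softer, weaker nucleophile than a simple alkoxide. The forecaster thought the aryl group would help a little. The forecaster reasoned that the ring on C8 would stabilise the transition state through overlap with the two changing bonds. The forecaster judged that the para fluorine would have little net effect. Bromide was expected to be an excellent leaving group. The forecaster reasoned from these points to a figure for the barrier. The forecaster also expected a stretched carbon-bromine bond and a long carbon-oxygen bond at the saddle point.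

Reference lengths: the computation yields C8-Br5 measuring 1.98 Å at the reactant end of the path and O7-C8 at 1.43 Å at the path's product end. What about the two bonds at the transition state? The optimised structure has 2.06 Å for O7-C8 and 2.50 Å for C8-Br5 in the transition structure. On the attacking side, the forecast of 2.02 Å for O7-C8 is 0.04 Å shorter than the calculated value. The forecast of 2.32 Å for C8-Br5 is 0.18 Å shorter than the calculated value.

Bond orders next. Charges and Wiberg bond orders were computed with GFN2-xTB. The saddle point shows a bond order of 0.30 for O7-C8 at the saddle point and a bond order of 0.46 for C8-Br5. Beside them stands a bond order of 1.33 for C3-O7. Which partner gives electrons? The substrate has given up charge at the saddle point, and the fluorobenzyl bromide has taken up charge at the saddle point.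

Last question: how high is the step?

The energies and geometries were obtained with a neural network potential, OrbMol v2. Values are gas-phase electronic energy, measured from the partners' complex, unless noted. The step comes out with a barrier of 15.5 kcal/mol. The blind forecast of 11.0 kcal/mol for the barrier lies 4.5 kcal/mol under the calculated value. The path was followed from one initial conformer. The potential was built to copy ωB97M-V in def2-TZVPD.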